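The bonds to be made and broken in `CC[C@@H:8](C)[CH2:7][N+:4](C)(C)[CH2-:9]>>C[N:4](C)[CH3:9].CC[C:8](C)=[CH2:7]` are H8-C9, H8-C8 and C7-N4. As drawn, from left to right, this step is an alpha',beta elimination of a free ammonium ylide over five centres, the ylide carbon taking the beta hydrogen, giving an alkene and a tertiary amine. The reactant `[CH2-:9][N+:4](C)(C)[CH2:7][C@H:8](C)CC` is one overall neutral molecule with two formal charges: plus on N4 and minus on C9, a methylene carbon. Beside C9 and C7, N4 bears two methyl groups. C7 is a methylene carbon linking N4 to C8. C8 is a stereocentre: beside H8 and C7, it bears a methyl group and an ethyl group. The product side has two neutral molecules. In the tertiary amine `C[N:4](C)[CH3:9]`, N4 carries no formal charge, H8-C9 is a new bond, and C9 is now the third methyl group on nitrogen. H8-C8 is lost, and C7-N4 breaks, which parts the amine from the alkene. In the alkene `[CH2:7]=[C:8](C)CC`, C8-C7 rises to a double bond, C7 is a methylene end, and the drawing gives C8 no configuration. In this class one molecule becomes two; the two reaction energies told here are taken between the separate, relaxed molecules of the two sides, as the product side's energy less the reactant side's; the level is B3LYP-D3(BJ)/def2-SVP in the gas phase, for geometries and harmonic frequencies too; the free energies refer to 298.15 K and to ideal gases at 1 atm each; by the entropy term is meant minus the temperature times the step's change of entropy: plus where entropy falls, minus where it rises. For this step the calculation gives a reaction energy of -45.3 kcal/mol in electronic energy and of -60.3 kcal/mol in free energy: its correction is -15.0 kcal/mol. By itself the entropy term is -12.7 kcal/mol: each of the two products has translation and rotation of its own, where the one reactant had a single share; zero-point energy and thermal enthalpy make up the other -2.3 kcal/mol of the correction. Over 8,900 computed steps of every class in which one molecule becomes two (up to 27 non-hydrogen atoms), -15.2 kcal/mol is the median correction, and from -17.1 kcal/mol to -13.4 kcal/mol lie four in five; so the rule by the count of molecules reads, for a step of no known class: its electronic reaction energy less 15.2 kcal/mol, with 1.9 kcal/mol as the margin. That margin comes from the steps counted, most of which lose a small molecule, and does not hold for every class: many steps that split a molecule take off about 18 kcal/mol. For the 35 steps counted in this class alone the correction has a median of -14.8 kcal/mol and spans -15.4 kcal/mol to -14.6 kcal/mol in four cases of five; this step's own correction lies inside that range. The class's own rule puts the reaction energy in free energy of a further step of the class at its electronic reaction energy less 14.8 kcal/mol, margin 0.6 kcal/mol, which is that range's greatest distance from the median and holds at least four in five of the counted corrections; neither margin says how accurate a reaction energy is at this level: each measures the spread of the correction. For this step the count of molecules alone leads to -60.5 kcal/mol, the calculation to -60.3 kcal/mol: a gap of 0.2 kcal/mol, inside the count's margin of 1.9 kcal/mol. By the class's rule the estimate is -45.3 kcal/mol less 14.8 kcal/mol, or -60.1 kcal/mol: a gap of 0.2 kcal/mol to the computed -60.3 kcal/mol, inside that rule's margin of 0.6 kcal/mol; of the two rules neither lands nearer.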